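What sits on the reacting atoms? In `C[CH:9]=[N+:1]=[N-:4]`, C9 carries a methyl group and one hydrogen and is doubly bonded to N1, which bears the positive formal charge; the terminal N4 bears the negative one. In `CC[C:2]#[C:7]C`, the triple bond joins C2, which carries an ethyl group, to C7, which carries a methyl group.

What is drawn as the product? It is `CC[C:2]1=[C:7](C)[N:4]=[N:1][C@H:9]1C`, a ring of five atoms in which C9 is a stereocentre with its configuration drawn.

As drawn, from left to right, this step is a 1,3-dipolar cycloaddition of a diazo compound to an alkyne.

Which atoms pair up? C9-C2 forms between the diazo carbon and the ethyl-bearing alkyne carbon, and N4-C7 forms between the terminal nitrogen and the methyl-bearing one. C9-N1 drops to a single bond, C2-C7 is drawn double in the product, and the formal charges are gone.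

Every barrier here is an electronic energy at B3LYP-D3(BJ)/def2-SVP; each barrier stands above the separated molecules; a solvent model enters by single points alone, on the geometries optimised in the gas phase.

This step's barrier stands at 14.1 kcal/mol in the gas phase and at 15.0 kcal/mol in a conductor-like polarizable continuum model of toluene, a shift of +0.9 kcal/mol with the change of medium.

Among the steps counted for the class, 739 in all, a median shift of +1.0 kcal/mol is found, and a span of +0.1 kcal/mol to +1.7 kcal/mol for eight of ten; this step belongs to those counted and lies within that span.

Turning to a further step of this class, the class's rule gives that step's barrier in the conductor-like model of toluene as the one in the gas phase plus 1.0 kcal/mol, in most cases within 0.9 kcal/mol (so far does the span reach from its median); the margin is on the shift alone, not on how true the continuum model is; with 0.9 kcal/mol of margin on 1.0 kcal/mol, eight cases of ten share the sign of the shift, while its size runs from +0.1 kcal/mol to +1.7 kcal/mol: which way is settled, how far is not.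

This step's barrier by the rule is 14.1 kcal/mol plus 1.0 kcal/mol, which is 15.1 kcal/mol; the barrier computed in the conductor-like model of toluene is 15.0 kcal/mol; the gap, 0.1 kcal/mol, lies inside the margin; with nothing added the gap would be 0.9 kcal/mol.

How often such an estimate holds was counted on some computed cases of the class; for further cases it may hold less often.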